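In `CC(=O)/[CH:7]=[N+:3](/C)[O-:1].FC(F)(F)[C:5]#[C:9]C(F)(F)F>>CC(=O)[C@@H:7]1[N:3](C)[O:1][C:9](C(F)(F)F)=[C:5]1C(F)(F)F` two bonds have to be made, C7-C5 and O1-C9, and they tie the two ends of one molecule to the two ends of the other; as drawn, none has to break outright. The first molecule is a nitrone. Its C7 is double-bonded to N3, which carries the positive charge and a methyl group, and N3 is also bonded to O1, which carries the negative charge. Besides one hydrogen, C7 holds an acetyl group, so the carbonyl carbon sits directly next to a reacting atom. The transition state in view here is s-trans: the oxygen of that carbonyl group lies on the side of its bond to C7 away from the double bond C7-N3. The second molecule is a symmetrical alkyne, with C5 and C9 joined by a triple bond and one trifluoromethyl group on each of them. As the new bonds form, C7-N3 drops to a single bond and C5-C9 drops to a double bond. What is new in the product is a ring of five atoms, in which N3 and O1 are neutral and C7 is a saturated stereocentre.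

For this reaction's class there is a card (a summary in numbers, counted over reactions of one class), made from 57 reactions that we computed ourselves; as drawn, each is a 1,3-dipolar cycloaddition of a nitrone to an alkyne; all of them pair a nitrone with a disubstituted alkyne. All energies here are electronic, at ωB97M-V/def2-TZVP//B3LYP-D3(BJ)/def2-SVP in the gas phase, and a barrier is measured from the separated molecules. The card's barriers have a median of 12.0 kcal/mol; eight of ten lie between 6.5 kcal/mol and 14.5 kcal/mol. For a member left out, the estimate by the others' median lies 2.3 kcal/mol from its calculated barrier on the mean; it comes within two kcal/mol for 61% of the members. The other members' median gives this reaction 12.0 kcal/mol. This reaction's barrier from the calculation itself is 4.3 kcal/mol. Of the card's barriers eight in ten fill a range, and this one lies under its lower end. By 7.7 kcal/mol the estimate is too high: a miss larger than the card's mean error, 2.3 kcal/mol. At the saddle point, C7-C5: between 2.07 Å and 2.28 Å in eight of ten of the card's reactions, 2.20 Å by the card's estimate, 2.28 Å in the calculation; O1-C9: between 2.02 Å and 2.32 Å in eight of ten of the card's reactions, 2.12 Å by the card's estimate, 2.03 Å in the calculation.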